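A: The forecaster's first thought concerned the electrophile of this step: `Brc1ccc(Br)c(c1)-c1nc(/[NH+:1]=[C:3](/c2ccc(F)cc2)C)nc(n1)N.C[c:4]1[cH:8]cc[nH:2]1.c1cccc(c1)OP([O-])(Oc1ccccc1)=O>>[NH:1](c1nc(nc(n1)-c1c(ccc(Br)c1)Br)N)[C@@:3](c1ccc(F)cc1)([C@H:8]1[C:4](=[NH+:2]C=C1)C)C.O(c1ccccc1)P(Oc1ccccc1)(=O)[O-]`.

As drawn, the step is an addition of an indole or pyrrole to an iminium ion, with a phosphate beside both.

B: What did it make of the electrophile?

A: The forecaster reasoned that C3 would be strongly activated. It argued that the triazine ring on N1 would leave the positive charge poorly stabilised. It also judged that the para-fluorophenyl group would offer only modest donation.

B: Any cost on that side?

A: The forecaster expected C3 to pay a price as a new quaternary centre.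

B: And the nucleophile?

A: It reasoned that C8 would be less activated than the open alpha position of the ring, because the resulting cation should be less delocalised. The forecaster assumed a further cost from the pyrrole ring giving up its intact conjugation.

B: What role did it give the phosphate?

A: The forecaster pictured it binding the N1 proton tightly, so the reactants should be strongly stabilised as a contact ion pair. It reasoned that charge would have to shift away from the anion onto the pyrrole ring, and that this would raise the barrier.

B: Where did that leave the barrier and the transition state?

A: The forecaster concluded that the barrier would lie above that of an iminium ion with no phosphate beside it. It expected a moderately late transition state, since the step should be close to thermoneutral or uphill. The forming bond should then be fairly short.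

B: What stands against that?

A: The energies and geometries were computed with OrbMol v2, which is a neural network potential. The zero is the minimum at the start of the path, in gas-phase electronic energy, unless noted; in that minimum the molecules lie together as a single complex. The barrier is that of one initial conformer.

B: How high is the saddle point?

A: The computation yields a barrier of 9.8 kcal/mol. The blind guess of 17.0 kcal/mol for the barrier lies 7.2 kcal/mol over the calculated value.

B: And the product side?

A: The step carries a reaction energy of 4.2 kcal/mol, between the path's two minima, where the products stay together as an ion pair.

B: Now the bonds.

A: Wiberg bond orders were taken from GFN2-xTB. The saddle point has a C3-C8 bond order of 0.37 at the transition state, beside a C3-N1 bond order of 1.28. In the pyrrole ring stand a C8-C4 bond order of 1.23 and a C4-N2 bond order of 1.42.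

B: What about the lengths of the new bond?

A: The new bond appears with a C3-C8 distance of 1.61 Å at the end of the path. At the transition state the optimised structure has C3-C8 at 2.11 Å at the saddle. The forecast of 2.05 Å for C3-C8 is 0.06 Å shorter than the calculated value. The potential stands in for ωB97M-V/def2-TZVPD. To agree with DFT on like steps, the energy of the saddle point was raised by four tenths of a kcal/mol.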